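On seeing `C1([C@]23C4[C@](CC[C@H]3[C@@](CO1)(CCC2)C)([OH:2])C=C(C(C)C)C(=O)C=4)=O.c1c[n+:8]([C:6](C)=O)cn1C.[O-:4]C(=O)C>>C1(=O)C(C(C)C)=C[C@]2(C([C@@]34[C@H]([C@](COC3=O)(C)CCC4)CC2)=C1)[O:2][C:6](C)=O.[OH:4]C(C)=O.c1n(C)cc[n:8]1`, the forecaster reasoned that the hydroxyl oxygen O2 would attack the acetyl carbon C6 while the acetate removed H2 and the neutral methylimidazole left. As drawn, the step is an acyl transfer from an acyl imidazolium ion to an alcohol, with a carboxylate taking the proton. The forecaster was shown the drawings, the changing bonds, the method and what was asked, but no number. In the substrate O2 carries H2 and stands on a ring carbon bonded to three other carbons. The acetyl methylimidazolium bears a formal positive charge on its ring, and the acetate bears a formal negative charge. On the product side all three species are neutral: the ester of O2, acetic acid and methylimidazole.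

The positive ring should make C6 strongly electrophilic and the methylimidazole a very good leaving group. The neutralisation of charge should favour the step. The forecaster argued that an alcohol becomes a competent nucleophile only once its proton has moved substantially towards the acetate. It expected H2 to be largely transferred at the saddle point, with H2-O4 only slightly longer than a normal hydroxyl bond. The forecaster reasoned that developing alkoxide character would pull O2-C6 in. That bond should be clearly longer than a finished single bond and should lie well within bonding range. The forecaster pictured the acetate and the cation as a tight ion pair, and it expected the step to pay for reorganising that pair. The acetyl group should meet real resistance as it approaches the tertiary oxygen O2. The forecaster judged that these costs would oppose the electrophilicity of C6 and the neutralisation of charge in setting the barrier.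

Both geometries and energies are those of a neural network potential named OrbMol v2. The potential was fitted to ωB97M-V with def2-TZVPD. Electronic energies were corrected by a small network trained on like steps at the potential's target DFT level. The zero is the path's first minimum, in gas-phase electronic energy; in that minimum the molecules lie together as a single complex. The step as drawn comes out with an activation barrier of 13.3 kcal/mol. The blind forecast of 12.0 kcal/mol for the barrier proved 1.3 kcal/mol too low. The energy balance of the step stands at a -14.0 kcal/mol reaction energy from one end of the path to the other, with the products still together as one complex. Just one starting conformer and arrangement of the partners was followed.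

Now the geometry. The Wiberg bond orders stem from GFN2-xTB. The reactant side has C6-N8 of length 1.46 Å at the path's start and an O2-H2 distance of 1.00 Å at the reactant end. The computed saddle point has C6-N8 of length 1.51 Å at the saddle and an O2-H2 distance of 1.56 Å at the transition state. The same structure carries a C6-N8 bond order of 0.83 and an O2-H2 bond order of 0.13. For the new carbon-oxygen bond, the calculation returns an O2-C6 separation of 2.01 Å at the saddle; the forecast of 1.75 Å for O2-C6 ended up 0.26 Å too short. This bond carries an O2-C6 bond order of 0.32, and the ester product has O2-C6 of length 1.36 Å at the product end. The bond from H2 to the acetate oxygen O4 carries an H2-O4 bond order of 0.70 in the transition state. The acetic acid on the product side has H2-O4 measuring 0.98 Å at the product end of the path. The proton's new bond shows H2-O4 at 1.03 Å in the transition structure; the forecast of 1.10 Å for H2-O4 turned out 0.07 Å too long. The electronic energies contain no zero-point energy, and a hydrogen moves in this step. The drawing leaves out a hydrogen bond from the former H2 to a carbonyl oxygen (five bonds from O2), present at the end. At the end of this path the imidazole has left the carbon; a shallow tetrahedral adduct on the way is not ruled out at the reference level.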